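The reaction `Cl[C:3]#[N+:6][O-:1].C[C:5](C(F)F)=[O:4]>>C[C@@:5]1(C(F)F)[O:1][N:6]=[C:3](Cl)[O:4]1` joins `[O-:1][N+:6]#[C:3]Cl`, which carries chlorine on C3, to the ketone `C[C:5](=[O:4])C(F)F`, whose carbonyl carbon C5 bears a methyl group and a difluoromethyl group. The two new bonds are C3-O4 and O1-C5, and a ring of five atoms closes in `C[C@@:5]1(C(F)F)[O:1][N:6]=[C:3](Cl)[O:4]1`. O4-C5 drops to a single bond, and C3-N6, drawn triple at the start, is drawn double in the ring. The other member, `Cl[C:3]#[N+:6][O-:1].C[C:5](c1ncco1)=[O:4]>>C[C@:5]1(c2ncco2)[O:1][N:6]=[C:3](Cl)[O:4]1`, uses the same chlorinated molecule and keeps the methyl group on C5. Its ketone `C[C:5](=[O:4])c1ncco1` carries an oxazol-2-yl group in place of the difluoromethyl group. That group is a five-membered ring attached through the carbon between its ring oxygen and ring nitrogen, whereas the difluoromethyl group is attached through a carbon holding two fluorines and one hydrogen. The change therefore stands directly on C5, an atom that gains a bond, and one bond away from O4, an atom that also gains a bond. In both products C5 ends with four single bonds: to the methyl carbon, the varied group, O1 and O4.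

Three questions are open. What does the exchange on C5 do to the barrier? How far have the new bonds come at the transition state, and how evenly? Where does each reaction end?

The setting, unless another is named: electronic energy, ωB97M-V/def2-TZVP//B3LYP-D3(BJ)/def2-SVP, the gas phase, with a barrier measured from the separated molecules. For the barrier, going from the oxazol-2-yl member to the difluoromethyl member lowers the barrier in electronic energy above the separated molecules at ωB97M-V/def2-TZVP//B3LYP-D3(BJ)/def2-SVP in the gas phase by 1.8 kcal/mol, from 9.8 kcal/mol to 8.0 kcal/mol.

In both transition states the reacting atoms form a ring of five atoms. The bond orders are of Wiberg's kind, in the IAO basis, at B3LYP-D3(BJ)/def2-SVP. The varied group stands on C5. The bond to ask about next is therefore O1-C5, and then C3-O4, at the far side of the forming ring. The two members are about the same in the mean share of their change in bond order that the two forming bonds have made, the share of its change in bond order that C3-O4 has made and the share of its change in bond order that O1-C5 has made, all at the transition state. Within the difluoromethyl member, O1-C5 and C3-O4 are about equally far along at the transition state of the difluoromethyl member. As for the place on the path, the transition state is early in both members.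

How evenly do the bonds change in each member? The synchronicity at the transition state of the oxazol-2-yl member, 0.90, is smaller than that at the transition state of the difluoromethyl member, 0.96.

Where does each reaction end, once the ring has closed? The reaction energy in electronic energy between the separate, relaxed molecules of the two sides at ωB97M-V/def2-TZVP//B3LYP-D3(BJ)/def2-SVP in the gas phase for the difluoromethyl member, -49.2 kcal/mol, is lower than that for the oxazol-2-yl member, -44.8 kcal/mol.

For the two barriers at the level of the geometries, the barrier in electronic energy above the separated molecules at B3LYP-D3(BJ)/def2-SVP in the gas phase for the difluoromethyl member, 5.7 kcal/mol, is lower than that for the oxazol-2-yl member, 6.8 kcal/mol.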